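`C[C:1]#[N+:6][S-:2].C[C:9](c1cccnc1)=[CH2:4]`

What does the group on C1 of this dipole do to the barrier of its addition to the alkene? Let us start with the drawings and work forward from them. In its methyl form the reaction is `C[C:1]#[N+:6][S-:2].C[C:9](c1cccnc1)=[CH2:4]>>C[C:1]1=[N:6][S:2][CH2:4][C@@:9]1(C)c1cccnc1`. C1 is the carbon of the dipole and carries the group that varies. N6 sits next to it with the formal positive charge, and S2 sits at the other end with the formal negative charge. On the alkene `[CH2:4]=[C:9](C)c1cccnc1`, C9 carries a methyl group and a pyridyl group, while C4 is a bare methylene end. That alkene is the same in all four members.

Now see which bonds must change. Two bonds form: C1-C9 and S2-C4. C9-C4 drops to a single bond, and C1-N6, drawn triple in the dipole, is drawn double in the product. The product of the methyl member, `C[C:1]1=[N:6][S:2][CH2:4][C@@:9]1(C)c1cccnc1`, holds a five-membered ring with sulfur and nitrogen side by side. In that product C9 is bonded to four carbons, one of them C1.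

The difference between the members sits directly on C1, the atom that bonds to C9. The cyanomethyl dipole `N#CC[C:1]#[N+:6][S-:2]` has a methylene on C1, with the cyano group behind that methylene. The difluoromethyl dipole `FC(F)[C:1]#[N+:6][S-:2]` has a carbon on C1 bearing two fluorines and one hydrogen. The methyl dipole `C[C:1]#[N+:6][S-:2]` has three hydrogens on that carbon, and the trifluoromethyl dipole `FC(F)(F)[C:1]#[N+:6][S-:2]` has three fluorines there. As drawn, two members carry fluorine on the carbon attached to C1, one carries a cyano group behind a methylene, and one carries hydrogens alone.

What might one predict from the drawings alone? The forecaster reasoned that with one alkene throughout, the question reduced to how the group on C1 tunes the dipole. The forecaster argued that an electron-withdrawing group would lower the empty orbital of the dipole and strengthen its interaction with the filled orbital of the conjugated alkene. Such a group should also make the linear dipole less comfortable and the bend toward the cyclic transition state cheaper. A donating alkyl group should do the opposite and leave the empty orbital high. The forecaster expected that the trifluoromethyl member, as the strongest acceptor, would have the lowest barrier. The difluoromethyl member should come next as a somewhat weaker acceptor. The cyanomethyl member should come third, with its effect on C1 weakened by the intervening methylene. The methyl member should have the highest barrier, with a mildly donating group on C1.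

Let us fix the convention for the energies: unless something else is named, an energy here is an electronic energy at ωB97M-V/def2-TZVP on geometries from B3LYP-D3(BJ)/def2-SVP in the gas phase, and a barrier is counted from the separated molecules. On the four barriers, the blind forecast that the barriers would rise in the order the trifluoromethyl member, the difluoromethyl member, the cyanomethyl member and the methyl member holds as far as the calculation tells them apart: in rising order of the barrier in electronic energy above the separated molecules at ωB97M-V/def2-TZVP//B3LYP-D3(BJ)/def2-SVP in the gas phase: the cyanomethyl member, 5.7 kcal/mol, and the trifluoromethyl member, 5.8 kcal/mol, and the difluoromethyl member, 5.9 kcal/mol, about the same; the methyl member, 8.6 kcal/mol. The series shows a range of 2.9 kcal/mol between the lowest and the highest value of the barrier in electronic energy above the separated molecules at ωB97M-V/def2-TZVP//B3LYP-D3(BJ)/def2-SVP in the gas phase in the series. Beside it stands a range of 3.2 kcal/mol between the lowest and the highest value of the barrier in electronic energy above the separated molecules at B3LYP-D3(BJ)/def2-SVP in the gas phase in the series.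

Which other quantity changes from member to member along with the barrier? Take the energy of the whole reaction next.

In rising order of the reaction energy in electronic energy between the separate, relaxed molecules of the two sides at ωB97M-V/def2-TZVP//B3LYP-D3(BJ)/def2-SVP in the gas phase: the trifluoromethyl member, -59.2 kcal/mol; the difluoromethyl member, -57.5 kcal/mol; the cyanomethyl member, -55.6 kcal/mol; the methyl member, -47.7 kcal/mol.

Now we look inside the transition state, and that needs one more convention: the bond orders are of Wiberg's kind, in the IAO basis, at B3LYP-D3(BJ)/def2-SVP. The transition state is early in all four members. On average the two forming bonds stand at 29% of their change in bond order at the transition state of the cyanomethyl member, and on average the two forming bonds stand at 29% of their change in bond order at the transition state of the difluoromethyl member. In the remaining two members, on average the two forming bonds stand at 32% of their change in bond order at the transition state of the methyl member, and on average the two forming bonds stand at 27% of their change in bond order at the transition state of the trifluoromethyl member.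

How evenly do the two new bonds change in each member? One number for that is the synchronicity. The transition states carry a synchronicity of 0.93 at the transition state of the cyanomethyl member and a synchronicity of 0.95 at the transition state of the difluoromethyl member. Beside these stand a synchronicity of 0.91 at the transition state of the methyl member and a synchronicity of 0.97 at the transition state of the trifluoromethyl member.

Finally, take the two bonds singly. S2-C4 and C1-C9 are about equally far along at the transition state of the cyanomethyl member. At the transition state of the difluoromethyl member, S2-C4 and C1-C9 are about equally far along. For the fluorine-richest dipole of the set, S2-C4 and C1-C9 are about equally far along at the transition state of the trifluoromethyl member. The methyl dipole has its two values read one beside the other: C1-C9 has covered 29% of the way to its product bond order at the transition state of the methyl member, and S2-C4 has covered 34% of the way to its product bond order.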